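`C[C:4]#[C:5][C@H:9](c1cc(F)cc(F)c1)[O:3][CH:6]=[CH2:1]`

A: On C9 sit a hydrogen, a difluorophenyl ring, the ether oxygen O3 and the alkyne carbon C5. C4, at the other end of the triple bond, bears a methyl group. O3 also holds the vinyl group, with C6 attached to it and the methylene end C1 beyond.

B: And the step as drawn?

A: Here it is: `C[C:4]#[C:5][C@H:9](c1cc(F)cc(F)c1)[O:3][CH:6]=[CH2:1]>>C[C:4]([CH2:1][CH:6]=[O:3])=[C:5]=[CH:9]c1cc(F)cc(F)c1`

B: Which bonds must change?

A: C1-C4 forms and O3-C9 breaks. The drawn product has an allene across C4, C5 and C9, and an aldehyde at C6.

A: As drawn, from left to right, this step is a propargyl Claisen-type [3,3]-sigmatropic rearrangement to an allene. In the computed transition state, the group on the carbon losing its bond to oxygen is pseudo-axial: seen along the breaking bond, it lies nearer than that carbon's hydrogen to the carbon beyond the oxygen; the pseudo-equatorial arrangement was not computed, so this barrier is that of the pseudo-axial arrangement alone and is not shown to be the reaction's lowest.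

B: What would one expect from the structures for the shape of the path?

A: The forecaster reasoned that the two bond changes were linked through a cyclic array of shifting pi electrons, so the path should pass through a single transition state in one stage.

B: And the timing of the two bonds?

A: The forecaster expected the difluorophenyl ring to delocalize charge or radical character at C9. O3 should willingly take on electron density as the enol ether becomes a carbonyl. The forecaster concluded that O3-C9 would change before C1-C4.

B: Where would the transition state sit, and how high?

A: The forecaster reasoned that an exothermic change with partial bonding at both ends should place the transition state centrally. The barrier should be moderate, and the forecaster thought aryl stabilization would lower it a little.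

B: Then to the calculation.

A: For the numbers, unless something else is named, an energy here is an electronic energy at B3LYP-D3(BJ)/def2-SVP in the gas phase, and a barrier is counted from the minimum at the reactant end of the path. Further, by bond order is meant the Wiberg bond order in the IAO basis.

B: What do C1-C4 and O3-C9 show at the opening point?

A: At 3% of the stretch of the path in which the bonds change the electronic energy at B3LYP-D3(BJ)/def2-SVP in the gas phase is 12.4 kcal/mol above the minimum at the reactant end of the path, with C1-C4 at 2.76 Å (bond order 0.03), O3-C9 at 1.50 Å (0.84).

B: Where does the transition state lie?

A: The transition state comes at 39% of the stretch of the path in which the bonds change. The blind forecast that the transition state would be central does not hold: judged by how far the bond changes have come, the transition state is early.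

B: Do the bonds change together or one after the other?

A: The forecast that O3-C9 would change before C1-C4 along the path holds: along the path O3-C9 changes before C1-C4.

B: How far along does each bond reach its midpoint?

A: O3-C9 reaches half of its change at 34% of the stretch of the path in which the bonds change, and C1-C4 reaches half of its change at 60% of that stretch. The blind forecast that the path would run in one stage holds: the path has a single stage.

B: How high is the climb?

A: With the energy taken from the triple-zeta calculation, there is a barrier in electronic energy above the minimum at the reactant end of the path at ωB97M-V/def2-TZVP//B3LYP-D3(BJ)/def2-SVP in the gas phase that comes to 30.5 kcal/mol. Beside it stands a barrier in electronic energy above the minimum at the reactant end of the path at B3LYP-D3(BJ)/def2-SVP in the gas phase that comes to 23.2 kcal/mol. The blind forecast of 27.0 kcal/mol for the barrier in electronic energy above the minimum at the reactant end of the path at B3LYP-D3(BJ)/def2-SVP in the gas phase was 3.8 kcal/mol too high.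

B: And C1-C4 with O3-C9 deeper into the stretch?

A: At 74% of the stretch of the path in which the bonds change the electronic energy at B3LYP-D3(BJ)/def2-SVP in the gas phase is 8.8 kcal/mol above the minimum at the reactant end of the path, with C1-C4 at 1.95 Å (bond order 0.68), O3-C9 at 2.25 Å (0.10). At 74% of that stretch the path is not yet at its end: the energy there lies 33.7 kcal/mol above the minimum at the product end of the path. The step has a -24.9 kcal/mol reaction energy in electronic energy between the minima at the two ends of the path at B3LYP-D3(BJ)/def2-SVP in the gas phase.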